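Look at `C/[CH:7]=[C:2](/C)[NH:3][C:5](N)=O` and ask what a forecaster who has nothing but the drawing would think first. The forecaster thought of a shift of the carbamoyl carbon C5 from nitrogen N3 to the alkene carbon C7. You can read the bookkeeping off the drawn structures yourself. N3-C5 breaks. C5-C7 forms. N3-C2 rises to a double bond, and C2-C7 drops to a single bond. What comes out is `[H]/[N:3]=[C:2](\C)[C@H:7](C)[C:5](N)=O`, an imine with the amide group now on carbon. The reacting atoms N3, C2, C7 and C5 make a ring of four atoms at the transition state.

How did the reasoning go from there? The forecaster pictured the lone pair on N3 pushing electron density toward C7, which would then attack C5 while the bond from C5 to nitrogen stretched. It reasoned that a migration through so small a ring should have poor orbital overlap. The forecaster thought that a polar transition state and the two methyl groups would ease the climb somewhat. It expected the reactant to give up the delocalisation of its urea and of its enamide on the way, and it concluded that the barrier would be high all the same. What of the geometry? The forecaster assumed that the product would lie somewhat above the reactant, so it expected a balanced transition state that it would call central. It guessed that the two changing bonds would be of like length there, and that the forming one would be a little longer than the breaking one.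

Now to the calculation, and you start with the geometry of the saddle point. The new bond comes first in our walk around the ring: the optimised structure has C5-C7 at 2.05 Å at the transition state, against C5-C7 at 1.55 Å at the product end of the path. The blind forecast of 2.05 Å for C5-C7 at the transition state was exactly right, which counts as a hit. And the bond to nitrogen? It starts with N3-C5 at 1.40 Å at the reactant end of the path, and the saddle point shows N3-C5 at 1.58 Å at the transition state. On this second distance, the forecast of 1.95 Å for N3-C5 was 0.37 Å too long.

How far along are the two bonds in terms of electrons? You need a convention for that: bond orders are Wiberg bond orders in the IAO basis and charges are IAO charges, at B3LYP-D3(BJ)/def2-SVP. With it in hand, C5-C7 stands at 50% of its change in bond order at the transition state, and N3-C5 stands at 34% of its change in bond order. On average the two forming and breaking bonds stand at 42% of their change in bond order. Where does that place the saddle point on the path? The blind forecast that the transition state would be central holds: the transition state is central.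

What remains is the height of the climb. One more convention before any energy: barriers are counted from the minimum at the reactant end of the path; unless something else is named they are given in electronic energy, in the gas phase, at ωB97M-V/def2-TZVP//B3LYP-D3(BJ)/def2-SVP. The two ends of the path are separated by a reaction energy of 0.5 kcal/mol in electronic energy between the minima at the two ends of the path at ωB97M-V/def2-TZVP//B3LYP-D3(BJ)/def2-SVP in the gas phase. For the climb itself the calculation finds a barrier of 63.4 kcal/mol in electronic energy above the minimum at the reactant end of the path at ωB97M-V/def2-TZVP//B3LYP-D3(BJ)/def2-SVP in the gas phase. As to the height, the blind forecast of 42.0 kcal/mol for the barrier in electronic energy above the minimum at the reactant end of the path at ωB97M-V/def2-TZVP//B3LYP-D3(BJ)/def2-SVP in the gas phase was 21.4 kcal/mol too low.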